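In `C[C:8]#[N+:7][N-:4]c1ccccc1.FC(F)(F)[N:9]=[CH2:2]>>C[C:8]1=[N:7][N:4](c2ccccc2)[CH2:2][N:9]1C(F)(F)F` you have two bonds to make, C8-N9 and N4-C2, and no bond that comes apart altogether.

The step drawn here, read from left to right, is a 1,3-dipolar cycloaddition of a nitrile imine to an imine.

What stands on the left? You have `C[C:8]#[N+:7][N-:4]c1ccccc1`, the nitrile imine, built on a chain of three atoms: C8, N7 and N4. C8 carries a methyl group, and C8-N7 is drawn as a triple bond. N7 has a formal positive charge and N4 has a formal negative charge. N4 also carries a phenyl group.

And the partner? That is `[CH2:2]=[N:9]C(F)(F)F`, the imine. Its methylene end, C2, is double-bonded to N9, and N9 carries a trifluoromethyl group.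

What do you find on the right? You find `CC1=NN(c2ccccc2)CN1C(F)(F)F`, one neutral molecule with a five-membered ring of three nitrogens and two carbons.

What does each new bond join? C8-N9 ties the carbon end of the nitrile imine to the nitrogen of the imine. N4-C2 ties the nitrogen end of the nitrile imine to the methylene carbon.

What has gone from the drawing? N9-C2 drops to a single bond. C8-N7 is drawn as a double bond on the right, and the formal charges on N7 and N4 have disappeared.

Now look at each reacting atom in the product. C8 bears the methyl group and stands between N7 and N9. N4 is bonded to N7, C2 and the phenyl group. C2 is a methylene carbon between N4 and N9. N9 is bonded to C2, C8 and the trifluoromethyl group.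

All energies are electronic energies in the gas phase; only the level of the energy changes: the geometries are those of B3LYP-D3(BJ)/def2-SVP; a reaction energy is the difference between the separate, relaxed molecules of the two sides.

At M06-2X/def2-TZVP this step's reaction energy is -63.2 kcal/mol; at ωB97M-V/def2-TZVP it is -66.3 kcal/mol: a shift of -3.1 kcal/mol.

Within the class, over 49 counted steps, the median shift is -2.6 kcal/mol and eight of ten fall between -3.2 kcal/mol and -1.9 kcal/mol; this step is among those counted and lies inside that span.

On a further step of the class, the estimate of the reaction energy at ωB97M-V/def2-TZVP is the value at M06-2X/def2-TZVP less 2.6 kcal/mol, allowing 0.7 kcal/mol, as far as that span reaches from the median; it is the shift's spread that the margin measures: how near either level comes to the true value is another matter.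

Worked on this step, -63.2 kcal/mol less 2.6 kcal/mol makes -65.8 kcal/mol; the calculation at ωB97M-V/def2-TZVP has -66.3 kcal/mol; the difference, 0.5 kcal/mol, is inside the margin.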